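`CCC[n:6]1[n:1][n:9][c:4](C(F)(F)F)[n:7]1`

What does exchanging the propyl group on N6 of `CCC[n:6]1[n:1][n:9][c:4](C(F)(F)F)[n:7]1` for the methoxymethyl group of `COCn1nnc(C(F)(F)F)n1` do to the loss of dinitrogen from the ring?

Two ring bonds have to break, C4-N9 and N6-N1. N1 and N9 leave as dinitrogen, with N1-N9 ending as its triple bond. C4, N7 and N6 stay joined in an open chain, with C4-N7 drawn as a triple bond in the product. For the propyl member the whole step reads `CCC[n:6]1[n:1][n:9][c:4](C(F)(F)F)[n:7]1>>CCC[N-:6][N+:7]#[C:4]C(F)(F)F.[N:1]#[N:9]`.

The group that varies stands on N6, an atom that loses a bond in this step. C4, the other ring atom that loses a bond, is joined to N6 through N7. Both groups reach N6 through a methylene carbon, and they differ at the next atom along the chain: a carbon in the propyl group, an oxygen in the methoxymethyl group.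

How high is the barrier in each member? Does the exchange reach both breaking bonds, or only the one at N6? What charge do the two carbon- and nitrogen-end atoms of the breaking bonds carry?

Energies come next: what follows is electronic energy at ωB97M-V/def2-TZVP on geometries from B3LYP-D3(BJ)/def2-SVP in the gas phase wherever nothing else is named, with each barrier counted from the minimum at the reactant end of the path. Going from the methoxymethyl member to the propyl member raises the barrier in electronic energy above the minimum at the reactant end of the path at ωB97M-V/def2-TZVP//B3LYP-D3(BJ)/def2-SVP in the gas phase by 2.4 kcal/mol, from 50.9 kcal/mol to 53.3 kcal/mol.

For the transition states, the charges are IAO charges and the bond orders are of Wiberg's kind, in the IAO basis, at B3LYP-D3(BJ)/def2-SVP. The bond at the atom bearing the group is the one to measure to begin with, N6-N1, and then C4-N9, along with the two departing nitrogen atoms. The calculation finds that the two members are about the same in the C4-N9 distance, the N6-N1 distance, the charge on N1 and the charge on N9, all at the transition state.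

What charge sits on N6, the atom that carries the group? The charge on N6 at the transition state of the methoxymethyl member, -0.19 e, is more negative than that at the transition state of the propyl member, -0.16 e. C4 carries the trifluoromethyl group and loses the other ring bond. The charge on C4 at the transition state of the methoxymethyl member, 0.01 e, is more positive than that at the transition state of the propyl member, -0.02 e.

Where does each saddle point lie along its path? In the calculation, the transition state is late in both members. Where does the step end? The reaction energy in electronic energy between the minima at the two ends of the path at ωB97M-V/def2-TZVP//B3LYP-D3(BJ)/def2-SVP in the gas phase for the propyl member, 26.2 kcal/mol, is higher than that for the methoxymethyl member, 23.6 kcal/mol.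

The method that supplied the geometries gives its own pair of barriers. The methoxymethyl member comes to a barrier of 43.3 kcal/mol in electronic energy above the minimum at the reactant end of the path at B3LYP-D3(BJ)/def2-SVP in the gas phase for the methoxymethyl member. The propyl member comes to a barrier of 45.5 kcal/mol in electronic energy above the minimum at the reactant end of the path at B3LYP-D3(BJ)/def2-SVP in the gas phase for the propyl member.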